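`c1cc([C@@H:6]2[CH:7]=[CH:1][CH2:2][N:9]=[N:4]2)co1>>c1cc(/[CH:6]=[CH:7]\[CH:1]=[CH2:2])co1.[N:4]#[N:9]`

`c1ccc([C@@H:6]2[CH:7]=[CH:1][CH2:2][N:9]=[N:4]2)nc1>>c1ccc(/[CH:6]=[CH:7]\[CH:1]=[CH2:2])nc1.[N:4]#[N:9]`

The pair shown is made of two reactions of a single class: from left to right as drawn, a retro-Diels-Alder loss of dinitrogen from a 3,6-dihydropyridazine to a diene each time.

In the 3-furyl member and the 2-pyridyl member alike, the left-hand side is one molecule, a six-membered ring of four carbons and two adjacent nitrogens. Around the ring run C6, C7, C1, C2, N9 and N4, with double bonds at C7-C1 and N9-N4 and a methylene group at C2. The right-hand side of each is two molecules: dinitrogen, made of N4 and N9, and an open chain of the four carbons C6, C7, C1 and C2. Two bonds break, the same two in both reactions: C6-N4 and C2-N9. In the chain, C6-C7 rises to a double bond, C1-C2 rises to a double bond, and C7-C1 drops to a single bond; N9-N4 rises to a triple bond. The one group changed from member to member is the ring substituent on C6: a furan ring joined through the carbon one atom removed from its oxygen in the 3-furyl member, a pyridine ring joined through the carbon bonded to its nitrogen in the 2-pyridyl member. On the left-hand side this group is attached to C6, the ring carbon bonded to N4 and C7, directly on an atom whose bonds change. On the right-hand side it is attached to C6 again, the end of the chain bonded to C7, with C2 at the opposite end.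

For both members the reaction energy is taken between the separate, relaxed molecules of the two sides, right-hand side less left-hand side; what is compared throughout is the electronic reaction energy in the gas phase; structures are not part of the comparison: reactants and products are those optimised at B3LYP-D3(BJ)/def2-SVP for both levels; a difference of 1.0 kcal/mol or less is too close to call; above that, the lower reaction energy is the more negative or less positive one.

The 3-furyl member's reaction energy at B3LYP-D3(BJ)/def2-SVP amounts to -36.5 kcal/mol, the 2-pyridyl member's to -35.8 kcal/mol, 0.7 kcal/mol from each other: no lower member is named.

At ωB97M-V/def2-TZVP, -39.5 kcal/mol is computed as the reaction energy of the 3-furyl member, -37.5 kcal/mol as that of the 2-pyridyl member: the 3-furyl member is lower in reaction energy by 2.0 kcal/mol.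

The difference, the 2-pyridyl member's reaction energy less the 3-furyl member's, is itself a reaction energy: that of a formal exchange, the 2-pyridyl member's reaction run forwards and the 3-furyl member's run backwards.

The step from B3LYP-D3(BJ)/def2-SVP to ωB97M-V/def2-TZVP changes the reaction energy of the 3-furyl member by -3.0 kcal/mol and that of the 2-pyridyl member by -1.7 kcal/mol; the difference between the two changes by 1.3 kcal/mol, from +0.7 kcal/mol to +2.0 kcal/mol.

The count for this class covers 315 pairs built from 253 reactions: a pair's difference changes by a median of 0.5 kcal/mol, against 4.5 kcal/mol for a reaction energy alone, both as sizes; in eight pairs out of ten the change is 1.2 kcal/mol or less; ranking is possible at B3LYP-D3(BJ)/def2-SVP for 240 pairs: at ωB97M-V/def2-TZVP the ranking comes out the same in 201, opposite in none, too close to call in 39; this pair was itself counted.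

For a pair of the class that was not counted, take the difference as it stands at B3LYP-D3(BJ)/def2-SVP and use that value at ωB97M-V/def2-TZVP: eight pairs out of ten stay within 1.2 kcal/mol; in 201 of the 240 ranked pairs the lower member stays the same; the 0.5 kcal/mol of a difference compares with 4.5 kcal/mol for a reaction energy on its own: at least double; the 1.2 kcal/mol reflects how the differences scatter, not how accurate either level is.

The rule, applied to this pair, misses by 1.3 kcal/mol, outside the 1.2 kcal/mol allowed; and a ranking is possible at ωB97M-V/def2-TZVP (the 3-furyl member lower) but not at B3LYP-D3(BJ)/def2-SVP.

How often such an estimate holds was counted on some computed cases of the class; for further cases it may hold less often.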